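Starting from the drawing. On the left, `COC(=O)[C:1]#[N+:8][N-:6]C` has the ester group on C1 and a methyl group on N6, with N8 between them and bearing no substituent. Its partner `CC/[CH:3]=[CH:4]/C` has an ethyl group on C3 and a methyl group on C4. On the right stands `CC[C@H:3]1[N:6](C)[N:8]=[C:1](C(=O)OC)[C@@H:4]1C`, a five-membered ring with one carbon-nitrogen double bond. Two bonds form: C1-C4 and N6-C3. C4-C3 drops to a single bond, and C1-N8 drops from a triple to a double bond.

The step drawn here, read from left to right, is a 1,3-dipolar cycloaddition of a nitrile imine to an alkene.

The forecaster reasoned that the ester on C1 would lower the empty orbital of the dipole. It reasoned that the dipole would pay a small distortion cost. The forecaster expected the internal substitution on the alkene to push the barrier up a little. It thought the barrier would stay low. For the energy of the whole step, the forecaster reasoned that two sigma bonds and a ring would replace a high-energy dipole and a pi bond. It expected the step to run strongly downhill. It expected the trans-disubstitution to trim that gain a little.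

What follows is electronic energy at ωB97M-V/def2-TZVP on geometries from B3LYP-D3(BJ)/def2-SVP in the gas phase, with each barrier counted from the separated molecules, wherever nothing else is named. The step faces a barrier that comes to 8.8 kcal/mol in electronic energy above the separated molecules at ωB97M-V/def2-TZVP//B3LYP-D3(BJ)/def2-SVP in the gas phase. The blind forecast of 13.0 kcal/mol for the barrier in electronic energy above the separated molecules at ωB97M-V/def2-TZVP//B3LYP-D3(BJ)/def2-SVP in the gas phase was 4.2 kcal/mol too high.

Now the starting point of the count. The partners also form a complex. From that starting point the step faces a barrier that comes to 12.4 kcal/mol in electronic energy above the complex of the two partners at ωB97M-V/def2-TZVP//B3LYP-D3(BJ)/def2-SVP in the gas phase. Next, the two zeros again, this time on the level of the geometries. Counted from the complex of the two partners the barrier in electronic energy at B3LYP-D3(BJ)/def2-SVP in the gas phase is 5.6 kcal/mol higher than counted from the separated molecules. One caution: in a basis of this size each partner borrows the other's basis functions once the two are close, which lowers the complex and the transition state by a few kcal/mol against the separated molecules (basis-set superposition). That closes the question of the zero.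

Next comes the level of theory, with the structures left alone. Level after level on the same structures (the saddle point and the minima on both sides, from B3LYP-D3(BJ)/def2-SVP), the barrier in electronic energy above the separated molecules in the gas phase reads 3.0 kcal/mol at B3LYP-D3(BJ)/def2-SVP, 6.7 kcal/mol at B3LYP-D3(BJ)/def2-TZVP, 3.3 kcal/mol at PBE0-D3(BJ)/def2-SVP and 8.8 kcal/mol at ωB97M-V/def2-TZVP. Taking the basis set first, from B3LYP-D3(BJ)/def2-SVP to B3LYP-D3(BJ)/def2-TZVP//B3LYP-D3(BJ)/def2-SVP the barrier, counted from the separated molecules, rises by 3.7 kcal/mol; both barriers are in electronic energy in the gas phase. Turning to the functional, from B3LYP-D3(BJ)/def2-SVP to PBE0-D3(BJ)/def2-SVP//B3LYP-D3(BJ)/def2-SVP the barrier, counted from the separated molecules, moves by 0.3 kcal/mol: the two values count as about the same; both barriers are in electronic energy in the gas phase.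

Continuum media come last. The barrier, counted from the separated molecules, rises by 1.6 kcal/mol on the way from the gas phase into a conductor-like polarizable continuum model of acetonitrile, at B3LYP-D3(BJ)/def2-SVP, in electronic energy. Beside it stands the second model of that solvent: the barrier, counted from the separated molecules, rises by 1.8 kcal/mol on the way from the gas phase into the SMD (solvation model based on density) continuum model of acetonitrile, at B3LYP-D3(BJ)/def2-SVP, in electronic energy. Then the other solvent: the barrier, counted from the separated molecules, moves by 0.9 kcal/mol on the way from the gas phase into a conductor-like polarizable continuum model of toluene, at B3LYP-D3(BJ)/def2-SVP, in electronic energy: the two values count as about the same. Its second model completes the set: the barrier, counted from the separated molecules, rises by 1.4 kcal/mol on the way from the gas phase into the SMD (solvation model based on density) continuum model of toluene, at B3LYP-D3(BJ)/def2-SVP, in electronic energy.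

That leaves where the step leads. The path ends with a reaction energy of -67.6 kcal/mol in electronic energy between the minima at the two ends of the path at ωB97M-V/def2-TZVP//B3LYP-D3(BJ)/def2-SVP in the gas phase. The step also shows a reaction energy of -62.0 kcal/mol in electronic energy between the minima at the two ends of the path at B3LYP-D3(BJ)/def2-SVP in the gas phase. It has a reaction energy of -72.9 kcal/mol in electronic energy between the separate, relaxed molecules of the two sides at ωB97M-V/def2-TZVP//B3LYP-D3(BJ)/def2-SVP in the gas phase. The blind forecast of -44.0 kcal/mol for the reaction energy in electronic energy between the separate, relaxed molecules of the two sides at ωB97M-V/def2-TZVP//B3LYP-D3(BJ)/def2-SVP in the gas phase was 28.9 kcal/mol too high.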